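The question is how high the barrier of the step below stands at each of three levels of theory, and by how much these values differ.

In `C[C:3]#[N+:7][S-:2]`, C3 carries a methyl group and is triple-bonded to N7, and N7 carries S2. N7 bears the formal positive charge and S2 the formal negative charge, so C3 and S2 are the two ends of a three-atom chain. In `C[N:4]=[CH2:6]`, C6 is a methylene end, double-bonded to N4, and N4 carries a methyl group. The product is `C[C:3]1=[N:7][S:2][N:4](C)[CH2:6]1`, a five-membered ring of C3, N7, S2, N4 and C6, with a methyl group on C3 and another on N4.

Two bonds form, C3-C6 and S2-N4. C6-N4 drops to a single bond, and C3-N7, triple in the reactant, is drawn double in the ring.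

As drawn, from left to right, this step is a 1,3-dipolar cycloaddition of a nitrile sulfide to an imine. This way round is computed here as a rival to the other one; whether partners of these two kinds take it in an experiment is not said here.

The saddle point and the minima on both sides were optimised at B3LYP-D3(BJ)/def2-SVP. The other two levels are single points on those structures. What barrier lies between the two molecules and the ring, what reaction energy goes with it, and how far do these numbers differ from level to level?

The level is B3LYP-D3(BJ)/def2-SVP in the gas phase and the energies are given in electronic energy, unless something else is named; a barrier is counted from the separated molecules. The step has a barrier of 11.2 kcal/mol in electronic energy above the separated molecules at B3LYP-D3(BJ)/def2-SVP in the gas phase. Beside it stands a reaction energy in electronic energy between the separate, relaxed molecules of the two sides at B3LYP-D3(BJ)/def2-SVP in the gas phase that comes to -29.4 kcal/mol.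

Now the basis set changes, on the same structures. The calculation finds a barrier of 11.9 kcal/mol in electronic energy above the separated molecules at B3LYP-D3(BJ)/6-31G(d)//B3LYP-D3(BJ)/def2-SVP in the gas phase. Its partner for the whole step is a reaction energy in electronic energy between the separate, relaxed molecules of the two sides at B3LYP-D3(BJ)/6-31G(d)//B3LYP-D3(BJ)/def2-SVP in the gas phase that comes to -29.2 kcal/mol. Set against B3LYP-D3(BJ)/def2-SVP, B3LYP-D3(BJ)/6-31G(d)//B3LYP-D3(BJ)/def2-SVP moves the barrier, counted from the separated molecules, by 0.7 kcal/mol, which counts as about the same, both in electronic energy in the gas phase.

The last level has a different functional and a different basis set from the first. Here the step has a barrier of 12.2 kcal/mol in electronic energy above the separated molecules at PBE0-D3(BJ)/def2-TZVP//B3LYP-D3(BJ)/def2-SVP in the gas phase. For the whole step there is a reaction energy in electronic energy between the separate, relaxed molecules of the two sides at PBE0-D3(BJ)/def2-TZVP//B3LYP-D3(BJ)/def2-SVP in the gas phase that comes to -38.2 kcal/mol.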